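Nitro member: `CC(=O)/[CH:3]=[N+:1](/C)[CH2-:8].O=[N+]([O-])[CH:5]=[CH2:9]>>CC(=O)[C@@H:3]1[N:1](C)[CH2:8][C@@H:5]([N+](=O)[O-])[CH2:9]1`

Methoxy member: `C/[N+:1]([CH2-:8])=[CH:3]/[C:2](C)=O.CO[CH:5]=[CH2:9]>>CO[C@H:5]1[CH2:8][N:1](C)[C@H:3]([C:2](C)=O)[CH2:9]1`

Taken from left to right as drawn, the one reaction is a 1,3-dipolar cycloaddition of an azomethine ylide to an alkene and so is the other.

Both reactions start from one and the same ylide, `[CH2-:8]/[N+:1](C)=[CH:3]\[C:2](C)=O`: a chain of C8, N1 and C3, with a methyl group on N1, an acetyl group on C3, a formal minus on C8 and a formal plus on N1. Its partner on the left-hand side is in each case an alkene with a bare methylene end, C9, and a substituted end, C5. In the nitro member that alkene is `[CH2:9]=[CH:5][N+](=O)[O-]`; in the methoxy member it is `[CH2:9]=[CH:5]OC`. The right-hand side of each reaction holds one product, a five-membered ring of N1, C8, C5, C9 and C3. Two bonds are new there in both members: C3-C9 and C8-C5. C9-C5 drops to a single bond, and the carbon-nitrogen double bond of the ylide is gone as well, with a single bond left between those atoms. N1 and C8 carry formal charges on the left and none on the right. The one group that is changed is the one on C5: a nitro group in the nitro member, a methoxy group in the methoxy member. On both sides of each reaction it sits directly on C5, an atom whose bonds change, joined through its nitrogen in the nitro member and through its oxygen in the methoxy member.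

Neither the kind of energy nor the medium changes: each number is an electronic reaction energy in the gas phase; both reaction energies are defined alike: the difference between the separate, relaxed molecules of the two sides, with the left-hand side subtracted; reaction energies are ranked with their signs, the more negative being the lower, and not ranked at 1.0 kcal/mol or less apart; the same structures, those optimised at B3LYP-D3(BJ)/def2-SVP, are used at both levels.

At B3LYP-D3(BJ)/def2-SVP, -53.3 kcal/mol is computed as the reaction energy of the nitro member, -45.5 kcal/mol as that of the methoxy member: a difference of 7.8 kcal/mol, and the nitro member lies lower.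

The nitro member's reaction energy at B3LYP-D3(BJ)/def2-TZVP amounts to -45.5 kcal/mol, the methoxy member's to -38.1 kcal/mol; the difference comes to 7.4 kcal/mol, and the lower value belongs to the nitro member.

On paper, the methoxy member's reaction forwards and the nitro member's backwards add up to an exchange, whose energy is the methoxy member's reaction energy less the nitro member's.

On going from B3LYP-D3(BJ)/def2-SVP to B3LYP-D3(BJ)/def2-TZVP the reaction energy of the nitro member shifts by +7.8 kcal/mol, the one of the methoxy member by +7.4 kcal/mol; with its sign, the difference is +7.8 kcal/mol before and +7.4 kcal/mol after the change, 0.4 kcal/mol apart.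

From 354 reactions of this class 381 pairs were formed and counted: a pair's difference changes by a median of 0.5 kcal/mol, against 6.7 kcal/mol for a reaction energy alone, both as sizes; in eight pairs out of ten the change is 1.1 kcal/mol or less; a lower member can be named at B3LYP-D3(BJ)/def2-SVP in 298 pairs: at B3LYP-D3(BJ)/def2-TZVP the same member is lower in 260, the other in none, and the call is too close in 38; this pair was itself counted.

For a pair of the class that was not counted, estimate the difference at B3LYP-D3(BJ)/def2-TZVP by the one at B3LYP-D3(BJ)/def2-SVP; eight times out of ten the two lie within 1.1 kcal/mol; of the 298 ranked pairs the ranking survives in 260; one reaction energy alone shifts by 6.7 kcal/mol in the median, at least double the 0.5 kcal/mol of a difference; the 1.1 kcal/mol reflects how the differences scatter, not how accurate either level is.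

This pair's own difference changes by 0.4 kcal/mol between the two settings, within the rule's 1.1 kcal/mol; the nitro member stays the lower member, at B3LYP-D3(BJ)/def2-SVP and at B3LYP-D3(BJ)/def2-TZVP.

How often such an estimate holds was counted on some computed cases of the class; for further cases it may hold less often.

With the geometries unchanged, a better level, ωB97M-V/def2-TZVP, gives reaction energies of -58.9 kcal/mol for the nitro member and -51.6 kcal/mol for the methoxy member.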